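Student: How high is the barrier when `N#C[C-:6]=[N+:5]=[O:7]` adds to `[CH:9]#[CH:8]`, and what does the number depend on?

Tutor: Begin with the ring of five reacting atoms at the saddle point: C6, N5, O7, C8 and C9. Three of them come from `N#C[C-:6]=[N+:5]=[O:7]`, where the carbon C6 carries the cyano group and a formal negative charge, N5 carries a formal positive charge, and O7 stands at the end of the chain. The other two, C8 and C9, are the carbons of `[CH:9]#[CH:8]`, each with one hydrogen. To reach `N#C[c:6]1[cH:9][cH:8][o:7][n:5]1`, two new bonds are needed. C6-C9 forms at the carbon end of the chain, and C8-O7 forms at the oxygen end. The cyano group stays on C6 throughout and takes no part in the bond changes. The whole step reads `N#C[C-:6]=[N+:5]=[O:7].[CH:9]#[CH:8]>>N#C[c:6]1[cH:9][cH:8][o:7][n:5]1`.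

That much the drawings tell us. They give no energy, and here your second question comes in. A barrier is always a barrier at some named level of theory. The convention comes ahead of any energy: the level is B3LYP-D3(BJ)/def2-SVP in the gas phase and the energies are given in electronic energy, unless something else is named; a barrier is counted from the separated molecules. At that level the saddle point and the minima on both sides were optimised, and for the climb the calculation gives a 10.4 kcal/mol barrier in electronic energy above the separated molecules at B3LYP-D3(BJ)/def2-SVP in the gas phase.

What do other levels say for these same structures? Each of them is a single point on the optimised geometries. Take the closest name to begin with. It yields a 14.2 kcal/mol barrier in electronic energy above the separated molecules at B3LYP/def2-SVP//B3LYP-D3(BJ)/def2-SVP in the gas phase. As for the shift, set against B3LYP-D3(BJ)/def2-SVP, B3LYP/def2-SVP//B3LYP-D3(BJ)/def2-SVP raises the barrier, counted from the separated molecules, by 3.8 kcal/mol, both in electronic energy in the gas phase.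

Next come two levels whose names differ in both parts. One of them puts the step at a 16.2 kcal/mol barrier in electronic energy above the separated molecules at M06-2X/def2-TZVP//B3LYP-D3(BJ)/def2-SVP in the gas phase. Here, set against B3LYP-D3(BJ)/def2-SVP, M06-2X/def2-TZVP//B3LYP-D3(BJ)/def2-SVP raises the barrier, counted from the separated molecules, by 5.8 kcal/mol, both in electronic energy in the gas phase.

The remaining level returns a 13.3 kcal/mol barrier in electronic energy above the separated molecules at ωB97M-V/def2-TZVP//B3LYP-D3(BJ)/def2-SVP in the gas phase. For this one, set against B3LYP-D3(BJ)/def2-SVP, ωB97M-V/def2-TZVP//B3LYP-D3(BJ)/def2-SVP raises the barrier, counted from the separated molecules, by 2.9 kcal/mol, both in electronic energy in the gas phase.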